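`COC(=O)[C:2]1([N+:7](=[O:3])[O-:1])CC[CH2:9]1>>COC(=O)[C:2]1=[CH:9]CC1.[N:7](=[O:3])[OH:1]`

`Fc1c(F)c(F)c([C:2]2([N+:7](=[O:3])[O-:1])CC[CH2:9]2)c(F)c1F>>[O:3]=[N:7][OH:1].Fc1c(F)c(F)c([C:2]2=[CH:9]CC2)c(F)c1F`

The two reactions drawn here belong to one class: read from left to right, each is a five-centre loss of nitrous acid from a nitroalkane.

The methoxycarbonyl member and the pentafluorophenyl member differ in one group, which is named in each member's name. Each reactant is a cyclobutane, a ring of four carbon atoms. In the methoxycarbonyl member the group is an ester, joined to the ring through its carbonyl carbon, which bears a doubly bonded oxygen and a methoxy oxygen. In the pentafluorophenyl member the group is a benzene ring, joined through one of its carbons, with a fluorine atom on each of the other five. The changed group stands on C2, and C2 also bears the nitro group through the C2-N7 bond. N7 carries a formal positive charge; O3 is joined to it by a double bond and O1, with a formal negative charge, by a single bond. C9 is the ring neighbour of C2 and bears H9. In both reactions H9-O1 forms, H9-C9 breaks and C2-N7 breaks, while C9-C2 rises to a double bond. The changed group thus sits directly on an atom that loses a bond, at one end of the new double bond. The products of each reaction are nitrous acid, with the former H9 on O1 and N7 doubly bonded to O3, and a cyclobutene that keeps the changed group on C2 and one hydrogen on C9.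

For either member a barrier is the height above the reactant at its lowest located minimum; electronic energy and the level B3LYP-D3(BJ)/def2-SVP apply to every barrier here; at 1.0 kcal/mol or less a gap counts as too close to call; each structure is the one optimised in the gas phase, with the solvent model added by a single-point calculation. For the methoxycarbonyl member the barrier in the gas phase is 46.4 kcal/mol, for the pentafluorophenyl member it is 42.0 kcal/mol: the pentafluorophenyl member has the lower barrier, by 4.4 kcal/mol. In a conductor-like polarizable continuum model of acetonitrile the barrier is 46.2 kcal/mol for the methoxycarbonyl member and 41.6 kcal/mol for the pentafluorophenyl member; between the two lies a gap of 4.6 kcal/mol, the pentafluorophenyl member being the lower. From the gas phase to the conductor-like model of acetonitrile the methoxycarbonyl member's barrier moves by -0.2 kcal/mol and the pentafluorophenyl member's by -0.4 kcal/mol; taken as the pentafluorophenyl member's barrier less the methoxycarbonyl member's, the gap is -4.4 kcal/mol in the gas phase and -4.6 kcal/mol in the conductor-like model of acetonitrile, a move of 0.2 kcal/mol. Across 88 counted pairs of 93 reactions in this class, a barrier's move has a median size of 0.4 kcal/mol, a gap's move one of 0.5 kcal/mol, and eight of ten gaps move by no more than 1.0 kcal/mol; of the 46 pairs with a called gap in the gas phase the order is the same in the conductor-like model of acetonitrile for 40, the other way round for none and too close to call for 6; this pair is among those counted. As for a further pair of this class, carry the gap over from the gas phase to the conductor-like model of acetonitrile unchanged and allow 1.0 kcal/mol, which covers eight cases of ten; a barrier's own median move, 0.4 kcal/mol, does not exceed a gap's 0.5 kcal/mol; the 1.0 kcal/mol comes from the spread of the gaps' moves and says nothing of the error of the continuum model. Worked on this pair: a move of 0.2 kcal/mol, within the allowance of 1.0 kcal/mol; the pair's order holds: the pentafluorophenyl member has the lower barrier in the gas phase and in the conductor-like model of acetonitrile.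

How often such an estimate holds was counted on some computed cases of the class; for further cases it may hold less often.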